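On seeing `C[C:1](C)=[N+:7]=[N-:6].Clc1ccc(C[C:8]#[CH:9])cc1>>C[C:1]1(C)[N:7]=[N:6][CH:9]=[C:8]1Cc1ccc(Cl)cc1`, the forecaster thought of two methyl groups pushing up the highest occupied orbital of the diazo unit and making C1 a strongly nucleophilic carbon end. The step drawn here, read from left to right, is a 1,3-dipolar cycloaddition of a diazo compound to an alkyne. Partner A is `C[C:1](C)=[N+:7]=[N-:6]`, which bears C1, N6 and N7, and partner B is `[CH:9]#[C:8]Cc1ccc(Cl)cc1`, which bears C8 and C9.

The drawing settles the connections. C1 carries the two methyl groups, C8 carries the benzyl group with its chlorophenyl ring, and C9 carries a hydrogen. N7 is the middle nitrogen, bonded to C1, and N6 is the end nitrogen. Two bonds form, C1-C8 and N6-C9, and the product has a ring of five atoms. C1-N7 drops to a single bond, and C8-C9 drops to a double bond.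

The forecaster expected C1-C8 to lead N6-C9 on account of those methyl groups. The forecaster reasoned that the groups on C1 and C8 should keep C1-C8 from running far ahead. It expected a moderately asynchronous transition state, with C1-C8 the shorter of the two forming bonds. The forecaster judged partner B to be essentially unactivated because a benzyl group would be neither conjugating nor strongly polarizing. The chlorophenyl ring was expected to have a negligible electronic effect. The barrier would then rest on the cost of bending the linear diazo unit and the linear alkyne. The forecaster expected the methyl groups to bring that barrier down somewhat and the groups around C1-C8 to push it up a little. The forecaster judged that both forming bonds would still be long and both partners only moderately bent, and it concluded that the transition state would be central.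

Now the calculation, beginning with the shape of the path. The path has a single stage. The next question is where the two new contacts stand at the top of the climb. The optimised structure has C1-C8 at 2.32 Å at the transition state. The forecast of 2.25 Å for C1-C8 came out 0.07 Å too short, which counts as a hit. At the nitrogen end the structure has N6-C9 at 2.27 Å, and the forecast of 2.35 Å for N6-C9 came out 0.08 Å too long, which counts as a hit. For scale, the calculation has C1-C8 at 1.51 Å at the product end of the path and N6-C9 at 1.43 Å.

Distance is one measure of progress, and bond order is another. To read the bond orders and the charges in what comes next, note that the charges are IAO charges and the bond orders are of Wiberg's kind, in the IAO basis, at B3LYP-D3(BJ)/def2-SVP. The bond order of C1-C8 at the transition state, 0.27, and that of N6-C9, 0.27, are about the same. Of the bonds already drawn in the partners, the calculation has a C1-N7 bond order of 1.28 at the transition state, a C8-C9 bond order of 2.56 and an N7-N6 bond order of 2.27. C1-C8 stands at 28% of its change in bond order, and N6-C9 stands at 24% of its change in bond order. On average the two forming bonds stand at 26% of their change in bond order. On the look of the transition state, the blind forecast that the transition state would be central does not hold: the transition state is early.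

Next, the charge moving between the molecules. Partner A has given up 0.12 e of charge at the transition state, and partner B has taken up 0.12 e of charge at the transition state. The carbon end of the diazo unit shows -0.06 e on C1 at the reactant end of the path and 0.03 e on C1 at the transition state. Its nitrogen end shows -0.19 e on N6 at the reactant end of the path and -0.11 e on N6 at the transition state. The frontier orbitals that face each other are the HOMO of partner A at -5.4 eV at B3LYP-D3(BJ)/def2-SVP and the LUMO of partner B at -0.7 eV at B3LYP-D3(BJ)/def2-SVP. The gap from the HOMO of partner A to the LUMO of partner B at B3LYP-D3(BJ)/def2-SVP, 4.7 eV, is smaller than the gap from the HOMO of partner B to the LUMO of partner A at B3LYP-D3(BJ)/def2-SVP, 5.6 eV.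

That leaves the energy of the step. Unless something else is named, barriers are counted from the complex of the two partners and given in electronic energy, in the gas phase, at ωB97M-V/def2-TZVP//B3LYP-D3(BJ)/def2-SVP. As for the bending of the two molecules, the electronic distortion energy of partner B at B3LYP-D3(BJ)/def2-SVP in the gas phase, 11.2 kcal/mol, is smaller than that of partner A, 15.7 kcal/mol. Against that cost stands an electronic interaction energy of -17.3 kcal/mol between the two distorted partners at the transition state at B3LYP-D3(BJ)/def2-SVP in the gas phase. The whole step comes with a -54.3 kcal/mol reaction energy at ωB97M-V/def2-TZVP//B3LYP-D3(BJ)/def2-SVP in the gas phase, in electronic energy, between the minima at the two ends of the path. Turning to the height of the climb, with the saddle point and the minima on both sides kept as optimised at B3LYP-D3(BJ)/def2-SVP, the barrier in electronic energy above the complex of the two partners in the gas phase comes to 18.0 kcal/mol at B3LYP-D3(BJ)/def2-SVP, 16.5 kcal/mol at B3LYP-D3(BJ)/6-31G(d), 21.1 kcal/mol at M06-2X/def2-TZVP, 17.0 kcal/mol at PBE0-D3(BJ)/def2-TZVP and 19.4 kcal/mol at ωB97M-V/def2-TZVP. The blind forecast of 17.0 kcal/mol for the barrier in electronic energy above the complex of the two partners at ωB97M-V/def2-TZVP//B3LYP-D3(BJ)/def2-SVP in the gas phase came out 2.4 kcal/mol too low.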